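How do I follow two reactions that share no molecule, from their drawings all the way to their computed numbers?

Start by laying both out, `[H]/N=[C:3](\N)[CH2:1][NH:10][N:12](C)C>>[NH:10]=[CH2:1].[H]/N=[C:3](\N)[N:12](C)C` and then `C=C[C:4](=O)[CH2:5][CH:7](C)C>>C[C:7](C)=[CH2:5].C=C[CH:4]=O`, and call them the first reaction and the second reaction in that order. Read each one atom by atom, from the left side of the arrow to the right, and keep to the labels: a label belongs to one drawing alone.

Take the first reaction. One molecule goes in, `[H]/N=[C:3](\N)[CH2:1][NH:10][N:12](C)C`. Its left end is an amidine: C3 has a double bond to one nitrogen, which carries a hydrogen, and a single bond to another nitrogen, which carries two hydrogens. The remaining single bond of C3 runs to C1, a methylene carbon. C1 is joined to N10, a nitrogen with one hydrogen, and N10 is joined to N12, which bears two methyl groups. The right end of the molecule is therefore a hydrazine, with both methyl groups on its outer nitrogen.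

Now count what changes. Two bonds break: C1-C3 and N12-N10. One bond forms: N12-C3. C1-N10 rises to a double bond. Follow the atoms and you see N12, with both its methyl groups, leave N10 and end up on C3. C3 keeps its two nitrogens and trades C1 for N12. On the right stand two molecules where the left had one. One is `[NH:10]=[CH2:1]`, methanimine, with C1 and N10 now doubly bonded. The other is `[H]/N=[C:3](\N)[N:12](C)C`, a guanidine: C3 now carries three nitrogens, and N12 is one of them. Four atoms, C3, C1, N10 and N12, make up the ring of the transition state. Every hydrogen stays on the atom that held it on the left, and none of them takes part in the changes. Each side of the drawing has twelve bonds to hydrogen.

Each barrier is counted from the minimum at the reactant end of the path; all stand at ωB97M-V/def2-TZVP on geometries from B3LYP-D3(BJ)/def2-SVP in the gas phase. Zero-point and thermal terms come from a frequency calculation at B3LYP-D3(BJ)/def2-SVP, at 298.15 K. From electronic energy to free energy, the first reaction's barrier in kcal/mol reads 75.0 (electronic energy), 72.5 (zero-point energy added), 72.4 (enthalpy), 73.6 (free energy, harmonic, 1 atm), 73.1 (free energy, low modes after Grimme, 1 M).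

Take the second reaction next. Again one molecule goes in, `C=C[C:4](=O)[CH2:5][CH:7](C)C`. Its left end is a vinyl group on C4, and C4 is the carbon of a ketone, doubly bonded to its oxygen. The other neighbour of C4 is C5, a methylene carbon. C5 is joined to C7, a branched carbon that bears two methyl groups and one hydrogen, H7. Read from the ketone outward, the chain is an isobutyl group.

Count the changes in the same way. Two bonds break: C5-C4 and C7-H7. One bond forms: C4-H7. C7-C5 rises to a double bond. Follow the atoms and you see H7 leave C7 and end up on C4, while C4 lets go of C5. Two molecules stand on the right here as well. One is `C[C:7](C)=[CH2:5]`, isobutene, with C5 and C7 now doubly bonded and both methyl groups still on C7. The other is `C=C[CH:4]=O`, propenal, an aldehyde: C4 keeps its oxygen and its vinyl group and now carries the former H7. The four atoms C4, C5, C7 and H7 make up the ring of the transition state. The vinyl group and the carbon-oxygen double bond appear in the same form on both sides of the drawing.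

The second reaction's barrier in kcal/mol: electronic energy 75.1; with zero-point energy 71.4; enthalpy 71.0; free energy (harmonic, 1 atm) 72.6; free energy (low modes after Grimme, 1 M) 71.9.

Look once more at the left side of each drawing. Each holds a single molecule, and each right side holds two. A move of the standard state from 1 atm to 1 M changes neither free-energy barrier: one species goes in and one saddle point comes out in each reaction. Apart from the standard state, the last step moves the first reaction's barrier by about -0.5 and the second's by about -0.6 kcal/mol: the low modes' treatment after Grimme.

Now lay the two drawings next to each other. Both starting molecules have eight heavy atoms and twelve bonds to hydrogen. Both have a central carbon, doubly bonded to an atom other than carbon, that gives up a carbon neighbour: the amidine carbon in the first reaction, the ketone carbon in the second. In each, the methylene carbon that departs ends up doubly bonded to its old neighbour along the chain, a nitrogen in the first reaction and a carbon in the second. In each, an atom from along the chain arrives on the central carbon, and the reacting atoms form a ring of four.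

The differences are just as plain to read. The first starting molecule has four nitrogens and the second has one oxygen. The atom that arrives is a nitrogen with two methyl groups in the first reaction and a hydrogen in the second. The bond cut beside it is a nitrogen-nitrogen bond in the first reaction and a carbon-hydrogen bond in the second. The first reaction gives an imine and a guanidine, the second an alkene and an unsaturated aldehyde.

Reading the two drawings, in the second reaction a hydrogen is among the atoms whose bonds form or break, in the first reaction none is; both start from one molecule and end as more than one; the two are paired because their electronic barriers lie within 5.0 kcal/mol, their heavy atoms within three, they share no molecule and are not of one class. The two barriers, within 1.0 kcal/mol of each other in electronic energy, lie 1.2 kcal/mol apart in free energy (low modes after Grimme, 1 M), the first reaction's the higher. Zero-point energy changes the first reaction's barrier less the second's by +1.2, the step to enthalpy by +0.3, the step to free energy by -0.4 and the last step by +0.2 kcal/mol: +1.3 kcal/mol in all, from -0.1 kcal/mol in electronic energy to +1.2 kcal/mol in free energy (low modes after Grimme, 1 M); a plus raises the first reaction's barrier against the second's. Of the four steps zero-point energy moves the gap most; that step leads in 81 of every 100 pairs of this kind (a hydrogen at the changing bonds in one reaction alone; both from one molecule to more than one) drawn as this one is, computed alike, in which one step leads at all. Zero-point energy shifts the second reaction's barrier by -3.7 and the first reaction's by -2.5 kcal/mol; 1.2 kcal/mol lies between the two steps, and the lower one is the second reaction's.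

In the second reaction as drawn, C7-H7 is the bond from the branched carbon, the one bearing two methyl groups, to its single hydrogen. Above 2,500 cm-1 the first reaction has twelve modes in the reactant and twelve at the saddle point, the second twelve and eleven; in both the first count equals the number of bonds to hydrogen atoms; the second reaction has one such mode fewer at its saddle point and one bond to hydrogen that breaks, C7-H7; the first reaction has none fewer and none that breaks. Divided into stretches of bonds to hydrogen and everything else, of the two zero-point steps the modes above 2,500 cm-1 give +1.1 in the first reaction and -4.1 kcal/mol in the second, 5.2 kcal/mol apart, the lower in the second reaction; all other modes together give -3.6 in the first and +0.4 kcal/mol in the second. For the pair drawn at the start, the zero-point step is the lower where a hydrogen is among the atoms whose bonds form or break, as in 82 of 100 pairs of this kind; here every pair of the kind is counted, whichever step leads, and only the two zero-point steps are compared. In the second reaction one stretch of a bond to hydrogen, a mode above 2,500 cm-1, is there in the reactant and not at the saddle point: that of the bond that breaks; its zero-point energy comes off the barrier; of the 5.2 kcal/mol that the modes above 2,500 cm-1 put between the two zero-point steps, all other modes together take back 4.0 kcal/mol.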